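The forecaster's first thought on seeing the two structures: it expected a ring-closing addition of a four-carbon diene unit across one alkene. What the drawings alone show comes next in these notes. The whole step is `C[C:3]([CH:6]=[CH2:7])=[CH2:8].CN(C)C(=O)[CH:1]=[CH2:9]>>CN(C)C(=O)[C@@H:1]1[CH2:8][C:3](C)=[CH:6][CH2:7][CH2:9]1`. For naming, partner A is `[CH2:7]=[CH:6][C:3](=[CH2:8])C`, which bears C3, C6, C7 and C8, and partner B is `[CH2:9]=[CH:1]C(=O)N(C)C`, which bears C1 and C9. Two new bonds appear on going to the product: C7-C9 forms and C8-C1 forms. With them a ring of six atoms closes, made of C1, C8, C3, C6, C7 and C9. In the drawn product C6-C3 rises to a double bond. C7-C6 drops to a single bond, C3-C8 drops to a single bond, and C9-C1 drops to a single bond. The methyl group sits on C3 and the dimethylamide group sits on C1. The path treated is the exo one, with the amide carbonyl group s-cis to the reacting double bond beside it.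

Now the forecaster's reasoning, kept short. The forecaster reasoned that the carbonyl of the dimethylamide group should pull the empty orbital of the alkene down. It thought that the amide nitrogen would feed density back into the carbonyl, so the pull was expected to be weakened. The forecaster held that the methyl group on C3 should push the filled orbital of the diene up somewhat. The forecaster concluded that the orbital match would be decent without being strong, and it guessed the barrier on those grounds.

On geometry, the forecaster assumed that C8 would carry the bigger orbital weight of the two diene ends. It mistook C1 for the carbon of the alkene that should be hungriest for electrons, which in this conjugated amide is the β carbon, C9. The forecaster inferred that C8-C1 should be the tighter of the two contacts at the saddle point, and that C7-C9 would be the more stretched one. The forecaster judged that both contacts would still be a good way from their final lengths, so it expected an early transition state.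

Then the calculation. On the overall course, the path runs in one stage. The calculation locates a saddle point with a single imaginary frequency of 466i cm-1. For the two contacts it gives 2.09 Å for C7-C9 and 2.43 Å for C8-C1 at the transition state. Put side by side, C8-C1 at the transition state, 2.43 Å, is longer than C7-C9, 2.09 Å. For reference, the calculation gives a C7-C9 distance of 1.53 Å at the product end of the path and a C8-C1 distance of 1.54 Å.

A note on terms before the bond orders: by bond order is meant the Wiberg bond order in the IAO basis, by charge the IAO charge, at B3LYP-D3(BJ)/def2-SVP. According to the calculation, the bond order of C8-C1 at the transition state, 0.28, is smaller than that of C7-C9, 0.44. As a measure of position along the way, on average the two forming bonds stand at 36% of their change in bond order at the transition state. In the calculated reaction mode, of the stretching of the two forming bonds in the imaginary mode, C7-C9 makes up 63%. On the flow of charge the calculation says that partner A has given up 0.07 e of charge at the transition state.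

The orbital side is what the forecaster leaned on for the barrier. In the calculation, the gap from the HOMO of partner B to the LUMO of partner A at B3LYP-D3(BJ)/def2-SVP, 5.8 eV, is larger than the gap from the HOMO of partner A to the LUMO of partner B at B3LYP-D3(BJ)/def2-SVP, 5.3 eV.

Now the energies, with the convention stated once: barriers are counted from the separated molecules; unless something else is named they are given in electronic energy, in the gas phase, at M06-2X/def2-TZVP//B3LYP-D3(BJ)/def2-SVP. The calculation gives a barrier of 16.5 kcal/mol in electronic energy above the separated molecules at M06-2X/def2-TZVP//B3LYP-D3(BJ)/def2-SVP in the gas phase. For the whole step it gives a reaction energy of -45.9 kcal/mol in electronic energy between the separate, relaxed molecules of the two sides at M06-2X/def2-TZVP//B3LYP-D3(BJ)/def2-SVP in the gas phase. The climb can also be split into parts at the level of the geometry: the 18.9 kcal/mol of electronic energy to distort partner A, the 9.3 kcal/mol of electronic energy to distort partner B and the electronic interaction energy of -17.5 kcal/mol between them add up to the barrier of 10.7 kcal/mol in electronic energy above the separated molecules at B3LYP-D3(BJ)/def2-SVP in the gas phase.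

Verdicts, item by item. On the height of the climb: the blind forecast of 18.5 kcal/mol for the barrier in electronic energy above the separated molecules at M06-2X/def2-TZVP//B3LYP-D3(BJ)/def2-SVP in the gas phase came out 2.0 kcal/mol too high, which counts as a hit. On the contact at the end of the diene that is remote from the methyl group: the blind forecast of 2.50 Å for C7-C9 at the transition state came out 0.41 Å too long. On the other contact: the forecast of 2.22 Å for C8-C1 came out 0.21 Å too short. On where the saddle point lies: the blind forecast that the transition state would be early holds: the saddle point is early.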